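The forecaster thought at once of a formyl group swapping ends of a three-atom unit. It reasoned that the carbonyl carbon would let go of the methylene carbon while it takes hold of the nitroso oxygen. The forecaster pictured a closed four-atom arrangement at the saddle point, and it expected one partial bond to stretch while the other shortens.

Let us put the drawing on the board ourselves: `O=[CH:5][CH2:2][N:3]=[O:8]>>O=[CH:5][O:8][N:3]=[CH2:2]`. In the reactant `O=[CH:5][CH2:2][N:3]=[O:8]` the aldehyde carbon C5 is bonded to the methylene carbon C2, which carries the nitroso group through N3. In the product `O=[CH:5][O:8][N:3]=[CH2:2]` C5 sits on O8. So C5-O8 forms and C2-C5 breaks. C2-N3 rises to a double bond, and N3-O8 drops to a single bond. The four reacting atoms C5, C2, N3 and O8 make a ring of four at the transition state.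

Now the height. The forecaster reasoned that a four-centre transfer of a carbon between two atoms should be costly. It thought that the empty orbital on the carbonyl carbon could take up electron density from the oxygen and from the breaking bond, and that this would soften the cost. It also expected the methylene end to be helped by its developing double bond to nitrogen.

Then the position. The forecaster judged the product to be the more stable side, and it thought this would pull the saddle point toward the reactant. The forecaster argued that the two partial bonds of a four-centre shift should develop jointly, so it guessed a central transition state. It expected the stretched carbon-carbon contact to be the longer of the two and the new carbon-oxygen contact the shorter.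

We turn to the calculation, geometry before energy. The saddle point shows lengths of 1.90 Å for C5-O8 and 2.07 Å for C2-C5 at the transition state. A word on terms: by bond order is meant the Wiberg bond order in the IAO basis, by charge the IAO charge, at B3LYP-D3(BJ)/def2-SVP on the data set's geometries. The calculation gives C5-O8 with a bond order of 0.44 at the transition state and C2-C5 with a bond order of 0.41. The two bonds that stay in the ring come out as C2-N3 with a bond order of 1.39 and N3-O8 with a bond order of 1.47. On how far each has come: C5-O8 has made 39% of its change in bond order, and C2-C5 has made 59% of its change in bond order. On the pair: the two forming and breaking bonds have made 49% of their change in bond order on average.

For the energies we fix the convention: what follows is electronic energy at B3LYP-D3/TZVP in the gas phase wherever nothing else is named, with each barrier counted from the reactant as the data set optimised it on its own. The RGD1 data set gives the energies, at B3LYP-D3/TZVP; ours, on the set's geometries, are the bond orders and charges, at B3LYP-D3(BJ)/def2-SVP; the set assigned the saddle point to this reaction with a trained classifier, and it reports no path followed from it at a DFT level. The calculation gives a barrier of 45.7 kcal/mol in electronic energy at B3LYP-D3/TZVP in the gas phase (above the reactant as the data set optimised it on its own). Between the two sides it gives a -23.3 kcal/mol reaction energy in electronic energy at B3LYP-D3/TZVP in the gas phase (between the molecules of the two sides, each as the data set optimised it on its own). For the way back it gives a 69.1 kcal/mol reverse barrier in electronic energy at B3LYP-D3/TZVP in the gas phase (above the product as the data set optimised it on its own).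

We go through the items one at a time. On the barrier: the blind forecast of 42.0 kcal/mol for the barrier in electronic energy at B3LYP-D3/TZVP in the gas phase (above the reactant as the data set optimised it on its own) lies 3.7 kcal/mol under the calculated value. On the place of the saddle point: the blind forecast that the transition state would be central holds: the transition state is central. On the forming bond: the blind forecast of 1.85 Å for C5-O8 at the transition state is 0.05 Å shorter than the calculated value and counts as a hit. On the breaking bond: the forecast of 2.05 Å for C2-C5 is 0.02 Å shorter than the calculated value and counts as a hit.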